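`[H]/N=[C:5](/N)[N:4](N)/[CH:9]=[N:3]/[H]`

Take C5-N3 and N4-C5: which has to be made and which broken in `[H]/N=[C:5](/N)[N:4](N)/[CH:9]=[N:3]/[H]>>[H]/N=[C:5](/N)[NH:3]/[CH:9]=[N:4]/N`? In this step a carbon-nitrogen bond forms, a carbon-nitrogen bond breaks, a carbon-nitrogen single bond becomes a double bond and a carbon-nitrogen double bond becomes a single bond; the steps of its class, steps that start from one molecule, taken from a public data set and computed anew, all share this pattern of bonds between the same elements. The class takes in which changing bonds share an atom and leaves out all else in a structure; in size the members go up to 9 non-hydrogen atoms.

You can answer the opening question from the drawing alone: C5-N3 forms and N4-C5 breaks. What does the reactant look like? It is one open molecule with no formal charge, and its backbone runs C5, N4, C9, N3. What sits at each of these atoms? C5 bears an imino group and an amino group besides its bond to N4. N4 is joined to three atoms: C5, C9 and the nitrogen of an amino group. C9 bears one hydrogen, and N3, at the end of the backbone, bears one hydrogen and is double-bonded to C9. Which two atoms have to meet, then? C5 and N3, the two ends of that backbone, and at the saddle point these four reacting atoms form a ring of four atoms. Between C9 and its two nitrogens, the double bond changes place: N4-C9 rises to a double bond, and C9-N3 drops to a single bond. What is new in the product? N3 now bears C5, C9 and its hydrogen, and N4 bears C9, through the new double bond, and its amino group.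

B3LYP-D3(BJ)/def2-SVP for energies, geometries and harmonic frequencies alike, an ideal gas at 298.15 K and 1 atm; in this class one molecule passes through the saddle point, and barriers count from the minimum at the reactant end of the path. A Gibbs free energy of activation adds to the electronic barrier the changes in zero-point energy, thermal enthalpy and, times minus the temperature, entropy. This step's barrier goes from 56.0 kcal/mol in electronic energy to 53.4 kcal/mol in free energy: by -2.6 kcal/mol. Taken alone the entropy term amounts to -0.2 kcal/mol; with one molecule, translation is kept and rotation nearly so, and what changes is vibration. Among 76 steps of this class the correction runs from -3.2 kcal/mol to -0.7 kcal/mol in four cases of five, with -1.8 kcal/mol as its median; the step told here lies inside that range. A margin of 1.4 kcal/mol around the electronic barrier less 1.8 kcal/mol took in at least four in five of these steps: keep it for a further step. On this step the rule predicts 54.2 kcal/mol, the calculation finds 53.4 kcal/mol, 0.8 kcal/mol away, inside the margin.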